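`CC/[CH:2]=[N+:1](/C)[O-:5].C[C:6](CC#N)=[CH2:3]`

Look first at what sits on the reacting atoms. C2 carries an ethyl group and one hydrogen, and its double bond runs to N1, which bears a methyl group and O5. On the other molecule, C6 carries a methyl group and a cyanomethyl group, while C3 is a bare methylene end. Here is the step as drawn: `CC/[CH:2]=[N+:1](/C)[O-:5].C[C:6](CC#N)=[CH2:3]>>CC[C@@H:2]1[N:1](C)[O:5][CH2:3][C@:6]1(C)CC#N`. As drawn, from left to right, this step is a 1,3-dipolar cycloaddition of a nitrone to an alkene.

What has to change? Two bonds form, C2-C6 and O5-C3, and you get a five-membered ring in the product. C2-N1 drops to a single bond, and C6-C3 drops to a single bond. C6 ends up with four carbon neighbours.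

How high would you put the climb from these structures alone? The forecaster reasoned that the cyanomethyl group would act only weakly through its methylene. The forecaster argued that the groups on C2 and C6 would make the C2-C6 bond harder to form, and that this extra substitution would push the barrier up. And where should the step end? The forecaster expected two new sigma bonds at the expense of the carbon-carbon pi bond and the nitrone pi system to make the step exothermic. The forecaster thought the new quaternary centre would temper that somewhat.

Now for the numbers. The setting, unless another is named: electronic energy, ωB97M-V/def2-TZVP//B3LYP-D3(BJ)/def2-SVP, the gas phase, with a barrier measured from the separated molecules. What does the saddle point cost you? The calculation arrives at a barrier of 18.6 kcal/mol above the separated molecules, in electronic energy at ωB97M-V/def2-TZVP//B3LYP-D3(BJ)/def2-SVP in the gas phase. The blind forecast of 20.0 kcal/mol for the barrier in electronic energy above the separated molecules at ωB97M-V/def2-TZVP//B3LYP-D3(BJ)/def2-SVP in the gas phase lies 1.4 kcal/mol over the calculated value and counts as a hit.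

But from where do you count? A second count gives you a barrier of 24.9 kcal/mol above the complex of the two partners, in electronic energy at ωB97M-V/def2-TZVP//B3LYP-D3(BJ)/def2-SVP in the gas phase. Now turn to the level of the geometries. Counted from the complex of the two partners the barrier in electronic energy at B3LYP-D3(BJ)/def2-SVP in the gas phase is 8.1 kcal/mol higher than counted from the separated molecules. Keep basis-set superposition in mind: with a double-zeta basis, partners that sit close use each other's basis functions, so the complex and the saddle point both come out a few kcal/mol too low relative to the separated molecules.

Next, hold the structures fixed and change the method alone. One set of structures, the saddle point and the minima on both sides as optimised at B3LYP-D3(BJ)/def2-SVP, gives a barrier in electronic energy above the separated molecules in the gas phase of 12.9 kcal/mol at B3LYP-D3(BJ)/def2-SVP, 23.5 kcal/mol at B3LYP/6-31G(d), 16.8 kcal/mol at PBE0-D3(BJ)/def2-TZVP, 15.0 kcal/mol at ωB97X-D/def2-SVP and 18.6 kcal/mol at ωB97M-V/def2-TZVP. How does each compare with the geometry's own level? For the first pairing, from B3LYP-D3(BJ)/def2-SVP to B3LYP/6-31G(d)//B3LYP-D3(BJ)/def2-SVP the barrier, counted from the separated molecules, rises by 10.6 kcal/mol; both barriers are in electronic energy in the gas phase. For the second, from B3LYP-D3(BJ)/def2-SVP to PBE0-D3(BJ)/def2-TZVP//B3LYP-D3(BJ)/def2-SVP the barrier, counted from the separated molecules, rises by 3.9 kcal/mol; both barriers are in electronic energy in the gas phase. For the third, from B3LYP-D3(BJ)/def2-SVP to ωB97X-D/def2-SVP//B3LYP-D3(BJ)/def2-SVP the barrier, counted from the separated molecules, rises by 2.1 kcal/mol; both barriers are in electronic energy in the gas phase.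

Where does the step lead? It delivers a -30.3 kcal/mol reaction energy between the separate, relaxed molecules of the two sides, in electronic energy at ωB97M-V/def2-TZVP//B3LYP-D3(BJ)/def2-SVP in the gas phase. The blind forecast of -29.0 kcal/mol for the reaction energy in electronic energy between the separate, relaxed molecules of the two sides at ωB97M-V/def2-TZVP//B3LYP-D3(BJ)/def2-SVP in the gas phase lies 1.3 kcal/mol over the calculated value and counts as a hit. The path itself spans a -21.5 kcal/mol reaction energy between the minima at the two ends of the path, in electronic energy at ωB97M-V/def2-TZVP//B3LYP-D3(BJ)/def2-SVP in the gas phase. The geometry's own level yields a -16.2 kcal/mol reaction energy between the minima at the two ends of the path, in electronic energy at B3LYP-D3(BJ)/def2-SVP in the gas phase.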